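You have the reaction in front of you, `O=[C:2]=[CH:3]/[CH:8]=[C:4](/c1ccccn1)[CH:1]=[CH2:6]>>O=[C:2]1[CH2:6][CH:1]=[C:4](c2ccccn2)[CH:8]=[CH:3]1`. Which groups sit on the reacting atoms? At one end of the open chain stands the ketene carbon C2, double-bonded to oxygen and to C3; at the other end stands the methylene carbon C6, double-bonded to C1. As drawn, from left to right, this step is a six-electron ring closure of a dienylketene to a cyclohexa-2,4-dienone. Where is the pyridine ring? It hangs on C4, between C8 and C1, attached through the ring carbon next to its nitrogen. C4 carries no hydrogen, while C1, C3 and C8 carry one each. Which bond is new? C2-C6 forms, joining the ketene carbon to the methylene end. Along the chain, C2-C3 drops to a single bond, C8-C4 drops to a single bond and C1-C6 drops to a single bond. C3-C8 rises to a double bond and C4-C1 rises to a double bond. What does the product `O=[C:2]1[CH:3]=[CH:8][C:4](c2ccccn2)=[CH:1][CH2:6]1` have that the chain lacked? It has a six-membered carbon ring. In it, C2 is a ketone carbon and C6 is a ring methylene. Counted from the minimum at the reactant end of the path: electronic energies, gas phase, geometries from B3LYP-D3(BJ)/def2-SVP throughout. 6.4 kcal/mol at B3LYP-D3(BJ)/def2-SVP, 7.3 kcal/mol at B3LYP-D3(BJ)/def2-TZVP: this step's barrier moves by +0.9 kcal/mol between the two. That move has a median of +1.0 kcal/mol in its class (62 steps computed alike) and runs from +0.8 kcal/mol to +1.2 kcal/mol in eight of ten: this step lies inside that span. What carries over to a next step computed alike is the barrier at B3LYP-D3(BJ)/def2-SVP plus the class's median, with an allowance of 0.2 kcal/mol, as an estimate of the barrier at B3LYP-D3(BJ)/def2-TZVP: eight of ten or more of the counted steps lay inside. This step's own barriers, 6.4 kcal/mol at B3LYP-D3(BJ)/def2-SVP and 7.3 kcal/mol at B3LYP-D3(BJ)/def2-TZVP, differ by 0.9 kcal/mol; adding the median gives 7.4 kcal/mol and leaves 0.1 kcal/mol: within the allowance. This step belongs to the 62 steps counted.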